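Two groups can be read off the drawing at the reacting ends of `C[Si](C)(C)C/[C:6](=[CH:8]/[N-:7][N+:5]#[C:4]C)[CH3:2]>>C[Si](C)(C)C[C:6](/[CH:8]=[N:7]\[N:5]=[CH:4]\C)=[CH2:2]`: a methyl group stands on the nitrile carbon C4, and a trimethylsilylmethyl group stands on the vinyl carbon C6, which also bears the methyl carbon C2 that holds H2.

As drawn, from left to right, this step is a [1,6] shift of hydrogen from a methyl group, cis to the dipole on the far carbon of the vinyl group, to the nitrile carbon of an N-vinyl nitrile imine, giving an azine.

This shift is one of two rival steps of this nitrile imine, and this calculation does not show it to beat the other, ring closure to a 4H-pyrazole.

The chain that connects the two carbons between which H2 passes runs C2, C6, C8, N7, N5, C4, six atoms in all. The reactant is a neutral molecule drawn with two formal charges, a positive one on N5 and a negative one on N7; N5 and C4 share a triple bond, and C6 and C8 share the vinyl double bond. The product is an azine drawn with no formal charges, and it ends in a methylene group at C2. Its nitrile carbon has become an imine-type carbon that carries H2 beside its methyl group. On the way from one drawing to the other, H2-C2 breaks and the new bond H2-C4 forms. C2-C6 rises to a double bond, C6-C8 drops to a single bond, and C8-N7 rises to a double bond. N5-C4, triple on the reactant side, is drawn double on the product side.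

The level is B3LYP-D3(BJ)/def2-SVP in the gas phase, for geometries and harmonic frequencies too; the class is one in which one molecule becomes another; each reaction energy is the difference between the reactant and the product, each at its lowest located minimum: what the product side has, less what the reactant side has; each species counts as an ideal gas at 1 atm, 298.15 K; what is called the entropy term is minus the temperature times the change of entropy: plus where entropy is lost, minus where it is gained. The electronic reaction energy of this step, -19.9 kcal/mol, becomes -17.4 kcal/mol in free energy: the correction amounts to +2.5 kcal/mol. Zero-point energy and thermal enthalpy give +0.3 kcal/mol of the correction, the entropy term +2.2 kcal/mol. Over 17,607 computed steps of every class in which one molecule becomes another (up to 26 non-hydrogen atoms), the corrections have +0.1 kcal/mol as their median, and four in five of them lie from -1.6 kcal/mol to +3.1 kcal/mol; without a class to go by, the rule by the count of molecules gives the estimate: the electronic reaction energy itself, with a margin of 3.0 kcal/mol. Counting this class alone, 99 steps give a median correction of +1.4 kcal/mol, four in five between +0.6 kcal/mol and +2.5 kcal/mol; this step's own correction lies at the upper end of that range. For a further step of the class: add 1.4 kcal/mol to its electronic reaction energy to obtain the one in free energy; margin 1.1 kcal/mol, that range's farthest reach from its median, which covers at least four in five of the counted steps; the two margins come from how far the corrections scatter; the error of the level itself is in neither; this class's margin exceeds half of its median correction (1.1 kcal/mol against 1.4 kcal/mol): four in five counted steps are corrected the same way, by anything from +0.6 kcal/mol to +2.5 kcal/mol, so the class's rule gives the sign rather than the amount. This step by the count of molecules: -19.9 kcal/mol unchanged, against -17.4 kcal/mol from the calculation, a gap of 2.5 kcal/mol, inside the count's margin of 3.0 kcal/mol. By the class's median, -19.9 kcal/mol plus 1.4 kcal/mol, the estimate for this step is -18.5 kcal/mol: a gap of 1.1 kcal/mol to the computed -17.4 kcal/mol, inside the class's margin of 1.1 kcal/mol; here the class's rule comes nearer.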